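`[H]/N=C/[CH:2]=[CH:5]/[O:9][C:8]#N`

The ring in which the bonds change is the ring of the reacting atoms at the saddle point, and it has four atoms: C2, C5, O9 and C8. The reaction as drawn is `[H]/N=C/[CH:2]=[CH:5]/[O:9][C:8]#N>>[H]/N=C/[CH:2]([C:8]#N)[CH:5]=[O:9]`. The class of this step gathers steps that start from one molecule, drawn from a public data set and recomputed at one level, in each of which, as here, a carbon-carbon bond forms, a carbon-oxygen bond breaks, a carbon-oxygen single bond becomes a double bond and a carbon-carbon double bond becomes a single bond. In the steps of one class the same bonds change and the same ones share an atom; the members have at most 10 non-hydrogen atoms.

What is the reactant? It is a single open chain. At one end stands an imine group, whose nitrogen bears a hydrogen and whose carbon bears a hydrogen and is joined to C2.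

What sits at the reacting atoms? C2 bears a hydrogen and the imine carbon, and a double bond joins it to C5. C5 bears a hydrogen and O9. O9 is a bridge between C5 and C8. C8 is the carbon of a cyano group, with a triple bond to its nitrogen.

Which bonds change between these atoms? C2-C8 forms and O9-C8 breaks, so the cyano group is handed from oxygen to carbon. C5-O9 rises to a double bond, and C5-C2 drops to a single bond.

What is new in the product? It has an aldehyde group, in which C5 bears a hydrogen and a double bond to O9. C2 now bears four groups: its hydrogen, the imine carbon, the aldehyde carbon C5 and the cyano group through C8.

The two barriers told here count from the minimum at the reactant end of the path; in this class one molecule passes through the saddle point; all at B3LYP-D3(BJ)/def2-SVP, geometries and harmonic frequencies too, as an ideal gas at 298.15 K and 1 atm. A free energy of activation holds more than the electronic barrier: the changes in zero-point energy and thermal enthalpy, and the entropy change times minus the temperature. A correction of -1.6 kcal/mol leads from this step's barrier of 64.4 kcal/mol in electronic energy to 62.8 kcal/mol in free energy. -1.8 kcal/mol is the median correction over 79 of the class's steps, and -3.5 kcal/mol to -0.3 kcal/mol holds four in five of them; the step told here lies inside that range. An estimate for a further step of the class: its electronic barrier with 1.8 kcal/mol taken off, give or take 1.7 kcal/mol; at least four counted steps in five bear that out. Here: 64.4 kcal/mol less 1.8 kcal/mol leaves 62.6 kcal/mol, against 62.8 kcal/mol computed: 0.2 kcal/mol apart, inside the margin.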